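Let us start on the left of the board with `C[C:3](=[CH2:4])[CH2:7][O:5][CH-:9][c:1]1ccccc1`. The formal negative charge sits on C9, and C9 carries two groups: a phenyl ring, attached through C1, and the ether oxygen O5. On the far side of O5 we have the methylene carbon C7, joined to C3. C3 bears a methyl group and a double bond to the terminal methylene C4.

On the right we write `C[C:3]([CH2:4][C@@H:9]([O-:5])[c:1]1ccccc1)=[CH2:7]`. Comparing the two drawings, we see that C4-C9 forms and C7-O5 breaks. C3-C7 rises to a double bond, and C4-C3 drops to a single bond. The formal negative charge now stands on O5. The step drawn here, read from left to right, is a [2,3]-Wittig rearrangement.

So what does this reorganisation cost? How high is the barrier on the structures as optimised, and what number comes out at other levels on those same structures? The saddle point and the minima on both sides are optimised at B3LYP-D3(BJ)/def2-SVP, and every other level is a single point on those geometries. The level is B3LYP-D3(BJ)/def2-SVP in the gas phase and the energies are given in electronic energy, unless something else is named; a barrier is counted from the reactant at its lowest located minimum.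

For the climb to the saddle point, the calculation gives a barrier in electronic energy above the reactant at its lowest located minimum at B3LYP-D3(BJ)/def2-SVP in the gas phase that comes to 7.6 kcal/mol. Next on the board we write a barrier in electronic energy above the reactant at its lowest located minimum at B3LYP/6-31G(d)//B3LYP-D3(BJ)/def2-SVP in the gas phase that comes to 7.1 kcal/mol. The third entry in our column is a barrier in electronic energy above the reactant at its lowest located minimum at PBE0-D3(BJ)/def2-SVP//B3LYP-D3(BJ)/def2-SVP in the gas phase that comes to 10.0 kcal/mol.

Now we turn to the two ends of the path. What separates the right side from the left? We begin with a -24.0 kcal/mol reaction energy in electronic energy between the separate, relaxed molecules of the two sides at B3LYP-D3(BJ)/def2-SVP in the gas phase. Beside it we place a -26.9 kcal/mol reaction energy in electronic energy between the separate, relaxed molecules of the two sides at B3LYP/6-31G(d)//B3LYP-D3(BJ)/def2-SVP in the gas phase. The column closes with a -24.7 kcal/mol reaction energy in electronic energy between the separate, relaxed molecules of the two sides at PBE0-D3(BJ)/def2-SVP//B3LYP-D3(BJ)/def2-SVP in the gas phase.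

Back at the saddle point, we set each single-point barrier against the level of the geometry. In electronic energy in the gas phase, the change from B3LYP-D3(BJ)/def2-SVP to B3LYP/6-31G(d)//B3LYP-D3(BJ)/def2-SVP moves the barrier, counted from the reactant at its lowest located minimum, by 0.5 kcal/mol, which counts as about the same. For the remaining entry, in electronic energy in the gas phase, the change from B3LYP-D3(BJ)/def2-SVP to PBE0-D3(BJ)/def2-SVP//B3LYP-D3(BJ)/def2-SVP raises the barrier, counted from the reactant at its lowest located minimum, by 2.4 kcal/mol.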